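`CC(=O)[C@@:2](C)([CH3:5])[S@@:8](C)=[O:4]>>CC(=O)[C:2](C)=[CH2:5].C[S:8][OH:4]`

`CC(C)[C@@:2](C)([CH3:5])[S@@:8](C)=[O:4]>>CC(C)[C:2](C)=[CH2:5].C[S:8][OH:4]`

Each of the two reactions drawn here, read from left to right, is a sulfoxide syn elimination.

One swap separates the two: the acetyl member has an acetyl group on C2, the isopropyl member an isopropyl group there. The rest of each reactant is drawn alike. Note for later: C2 carries four groups, namely the changed group, a plain methyl group, the methyl group whose carbon is C5, and the sulfur S8. S8 bears its own methyl group and the oxygen O4. In both members the H5-O4 bond forms, the H5-C5 bond breaks, the C2-S8 bond breaks, S8-O4 drops to a single bond, and C5-C2 rises to a double bond. The changed group sits directly on C2, a reacting atom. Each member gives two products: an alkene that keeps the changed group and the plain methyl group on C2, and methanesulfenic acid, where S8 keeps its methyl group and O4 holds the former H5.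

Each structure is the one optimised in the gas phase, with the solvent model added by a single-point calculation; the barriers are given in electronic energy, all of them at B3LYP-D3(BJ)/def2-SVP; either member's barrier starts from the reactant at its lowest located minimum; a gap is called only where it is larger than 1.0 kcal/mol.

The barriers in the gas phase are 20.3 kcal/mol for the acetyl member and 20.7 kcal/mol for the isopropyl member: 0.4 kcal/mol apart, and so too close to call.

In a conductor-like polarizable continuum model of toluene the calculation gives 20.7 kcal/mol for the acetyl member and 21.9 kcal/mol for the isopropyl member: the acetyl member has the lower barrier, by 1.2 kcal/mol.

Going from the gas phase to the conductor-like model of toluene, the barrier of the acetyl member moves by +0.4 kcal/mol, that of the isopropyl member by +1.2 kcal/mol: the gap (the isopropyl member's barrier less the acetyl member's) goes from +0.4 kcal/mol to +1.2 kcal/mol and so moves by 0.8 kcal/mol.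

Among 74 counted pairs that 69 reactions of the class form, a barrier's move has a median size of 1.0 kcal/mol, a gap's move one of 0.3 kcal/mol, and eight of ten gaps move by no more than 0.8 kcal/mol; 59 of the pairs have a gap that is called in the gas phase: in the conductor-like model of toluene the order is kept in 54 of these, turned round in none and too close to call in 5; this pair is one of those counted.

As for a further pair of this class, the gap in the gas phase carries over to the conductor-like model of toluene as it is, within 0.8 kcal/mol in eight cases of ten; a single barrier is another matter: its median move, 1.0 kcal/mol, is at least twice the gap's, 0.3 kcal/mol; how true the continuum model is lies outside these numbers.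

This pair's own move of the gap, 0.8 kcal/mol, lies within the 0.8 kcal/mol that covers eight cases of ten; the order of the two is too close to call in the gas phase and called in the conductor-like model of toluene, with the acetyl member the lower.

How often such an estimate holds was counted on some computed cases of the class; for further cases it may hold less often.

On the same geometries the more reliable ωB97M-V/def2-TZVP gives gas-phase barriers of 33.3 kcal/mol for the acetyl member and 33.5 kcal/mol for the isopropyl member.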